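Look at what sits on the double bond before anything else. The reaction as drawn is `[N-:4]=[N+:9]=[O:1].CO/[CH:6]=[CH:8]/C>>CO[C@H:6]1[N:4]=[N:9][O:1][C@@H:8]1C`. On one side stands nitrous oxide, `[N-:4]=[N+:9]=[O:1]`, a linear chain of three atoms with N4 at one end, O1 at the other and N9 in the middle. N9 carries the formal positive charge and N4 the formal negative charge. On the other side stands the alkene `CO/[CH:6]=[CH:8]/C`. C6 of the double bond bears the methoxy group, C8 bears the methyl group, and each carries one hydrogen. The chain has no groups on it, so the choice lies in how it lines up across the double bond.

Two ways of lining up are possible, and each closes a ring of five atoms from the two ends of the chain and the two alkene carbons. On one path N4 goes to C6 and O1 goes to C8: the new bonds are N4-C6 and O1-C8, and the methoxy-bearing carbon ends up at nitrogen, `CO[C@H:6]1[N:4]=[N:9][O:1][C@@H:8]1C`. On the other path O1 goes to C6 and N4 goes to C8: the new bonds are O1-C6 and N4-C8, and the methoxy-bearing carbon ends up at oxygen, `CO[C@@H:6]1[O:1][N:9]=[N:4][C@H:8]1C`, with two oxygens on C6. In both products the C6-C8 bond drops to a single bond, and O1-N9 drops to a single bond as well.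

The forecaster reasoned that the methoxy oxygen would feed its lone pair into the double bond. It thought that C8 would then be the nucleophilic end of the alkene and that C6 would be the carbon able to carry positive charge. The forecaster judged that N4 would be the end of nitrous oxide open to attack and that O1 would be the poorer acceptor of a bond from carbon. The methyl group on C8 was mistakenly thought to add slightly to the same effect; a methyl there slightly opposes the methoxy group's polarisation of the double bond. The forecaster expected that pairing C8 with N4 and C6 with O1 would suit both molecules, and that the other pairing would reverse this natural polarity. The forecaster expected that the path with the methoxy-bearing carbon at oxygen would have the lower barrier, and it guessed a figure for the gap between the two.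

From here on, energies are given in electronic energy at ωB97M-V/def2-TZVP//B3LYP-D3(BJ)/def2-SVP in the gas phase and a barrier is counted from the separated molecules, unless something else is named. On the order of the two barriers: the blind forecast that the methoxy-bearing carbon at oxygen path would have the lower barrier holds: the barrier in electronic energy above the separated molecules at ωB97M-V/def2-TZVP//B3LYP-D3(BJ)/def2-SVP in the gas phase on the methoxy-bearing carbon at oxygen path, 26.7 kcal/mol, is lower than that on the methoxy-bearing carbon at nitrogen path, 31.1 kcal/mol. The blind forecast of 4.0 kcal/mol for the gap by which the methoxy-bearing carbon at oxygen path would lie below the other, both barriers taken in electronic energy above the separated molecules at ωB97M-V/def2-TZVP//B3LYP-D3(BJ)/def2-SVP in the gas phase, came out 0.4 kcal/mol too small, which counts as a hit.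

The two transition states come next, one at a time. For the bonds themselves, bond orders are Wiberg bond orders in the IAO basis, at B3LYP-D3(BJ)/def2-SVP. At the saddle point of the path with the methoxy-bearing carbon at nitrogen, the reacting atoms form a ring of five atoms. There, N4-C6 has covered 43% of the way to its product bond order at the transition state of the methoxy-bearing carbon at nitrogen path, and O1-C8 has covered 37% of the way to its product bond order. On average the two forming bonds stand at 40% of their change in bond order.

The rival path also has a ring of five reacting atoms at its saddle point. Here N4-C8 has covered 46% of the way to its product bond order at the transition state of the methoxy-bearing carbon at oxygen path, and O1-C6 has covered 26% of the way to its product bond order. On average the two forming bonds stand at 36% of their change in bond order.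

Placing the two paths side by side, the methoxy-bearing carbon at oxygen path is favoured over the methoxy-bearing carbon at nitrogen path, of the paths computed. In numbers, the barrier in electronic energy above the separated molecules at ωB97M-V/def2-TZVP//B3LYP-D3(BJ)/def2-SVP in the gas phase of the methoxy-bearing carbon at oxygen path lies 4.4 kcal/mol below that of the methoxy-bearing carbon at nitrogen path.

What sets the two saddle points apart? Start with how far the forming bonds have come: the mean share of their change in bond order that the two forming bonds have made at the transition state of the methoxy-bearing carbon at nitrogen path, 40%, and that at the transition state of the methoxy-bearing carbon at oxygen path, 36%, are about the same. The transition state is early in both paths. And how evenly do the two new bonds form? The synchronicity at the transition state of the methoxy-bearing carbon at oxygen path, 0.73, is smaller than that at the transition state of the methoxy-bearing carbon at nitrogen path, 0.93. On the path with the methoxy-bearing carbon at oxygen, N4-C8 is further along than O1-C6 at the transition state of the methoxy-bearing carbon at oxygen path.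

For the two ring products themselves, the reaction energy in electronic energy between the separate, relaxed molecules of the two sides at ωB97M-V/def2-TZVP//B3LYP-D3(BJ)/def2-SVP in the gas phase on the methoxy-bearing carbon at oxygen path, -17.5 kcal/mol, is lower than that on the methoxy-bearing carbon at nitrogen path, -12.5 kcal/mol. The barrier in electronic energy above the separated molecules at B3LYP-D3(BJ)/def2-SVP in the gas phase on the methoxy-bearing carbon at oxygen path, 20.8 kcal/mol, is lower than that on the methoxy-bearing carbon at nitrogen path, 25.6 kcal/mol.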